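`c1coc(-c2c[cH:4][cH:6][cH:3][c:9]2[O:11][CH2:7][CH:1]=[CH2:5])c1`

Start with the drawing: an allyl group hangs on O11, and O11 sits on C9 of a benzene ring. One ring neighbour of C9 carries a furyl group. The other neighbour is C3, which carries only a hydrogen. In the allyl chain, C7 is the methylene bound to O11, C1 is the middle carbon and C5 is the terminal methylene end.

The reaction as drawn: `c1coc(-c2c[cH:4][cH:6][cH:3][c:9]2[O:11][CH2:7][CH:1]=[CH2:5])c1>>C1=C(c2ccco2)[C:9](=[O:11])[C@H:3]([CH2:5][CH:1]=[CH2:7])[CH:6]=[CH:4]1`.

C3-C5 forms and O11-C7 breaks. C9-O11 rises to a double bond, and so does C7-C1, while C1-C5 drops to a single bond. C3-C9 drops to a single bond as well. So C3 ends up saturated, holding its hydrogen and the allyl group through C5, and C9 becomes a ketone carbon in a dienone ring.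

The step drawn here, read from left to right, is a Claisen-type [3,3]-sigmatropic rearrangement of an allyl vinyl or allyl aryl ether, sulfide or amine.

The forecaster reasoned that the barrier would come from giving up the benzene ring at the transition state. It thought the developing carbonyl at C9 would compensate for the cost of breaking O11-C7. The forecaster reasoned that the dienone would lose the benzene ring but gain a strong carbon-oxygen double bond and a carbon-carbon sigma bond in place of a weaker carbon-oxygen single bond. It thought conjugation with the furyl group would help. It expected the product to lie below the ether.

Convention for these notes: the level is ωB97M-V/def2-TZVP//B3LYP-D3(BJ)/def2-SVP in the gas phase, the energies are given in electronic energy and a barrier is counted from the reactant at its lowest located minimum, unless something else is named.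

The climb to the saddle point comes out as a 37.6 kcal/mol barrier in electronic energy above the reactant at its lowest located minimum at ωB97M-V/def2-TZVP//B3LYP-D3(BJ)/def2-SVP in the gas phase. The blind forecast of 31.0 kcal/mol for the barrier in electronic energy above the reactant at its lowest located minimum at ωB97M-V/def2-TZVP//B3LYP-D3(BJ)/def2-SVP in the gas phase was 6.6 kcal/mol too low.

Now the other kinds of energy for that one saddle point. Next in line comes a 36.1 kcal/mol barrier in electronic energy with zero-point energy above the reactant at its lowest located minimum at ωB97M-V/def2-TZVP//B3LYP-D3(BJ)/def2-SVP in the gas phase.

The enthalpy of activation is the enthalpy difference between the saddle point and the reactant, which counts zero-point and thermal energy and leaves entropy out. Here the calculation has a 35.7 kcal/mol barrier in enthalpy above the reactant at its lowest located minimum at ωB97M-V/def2-TZVP//B3LYP-D3(BJ)/def2-SVP in the gas phase. The next rung is a 37.3 kcal/mol barrier in free energy (harmonic, 1 atm) above the reactant at its lowest located minimum at ωB97M-V/def2-TZVP//B3LYP-D3(BJ)/def2-SVP in the gas phase. Changing the treatment of the low modes brings a 36.8 kcal/mol barrier in free energy (low modes after Grimme, 1 atm) above the reactant at its lowest located minimum at ωB97M-V/def2-TZVP//B3LYP-D3(BJ)/def2-SVP in the gas phase. The standard state comes at the end of the ladder, with a 37.3 kcal/mol barrier in free energy (harmonic, 1 M) above the reactant at its lowest located minimum at ωB97M-V/def2-TZVP//B3LYP-D3(BJ)/def2-SVP in the gas phase. Its partner is a 36.8 kcal/mol barrier in free energy (low modes after Grimme, 1 M) above the reactant at its lowest located minimum at ωB97M-V/def2-TZVP//B3LYP-D3(BJ)/def2-SVP in the gas phase.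

Every barrier so far starts from one zero. The other starting point yields a 36.2 kcal/mol barrier in electronic energy above the minimum at the reactant end of the path at ωB97M-V/def2-TZVP//B3LYP-D3(BJ)/def2-SVP in the gas phase.

Now where the step leads. The path ends with a reaction energy of 7.7 kcal/mol in electronic energy between the minima at the two ends of the path at ωB97M-V/def2-TZVP//B3LYP-D3(BJ)/def2-SVP in the gas phase. The step has a reaction energy of 7.7 kcal/mol in electronic energy between the reactant and the product, each at its lowest located minimum at ωB97M-V/def2-TZVP//B3LYP-D3(BJ)/def2-SVP in the gas phase. The calculation also holds a reaction energy of 7.6 kcal/mol in electronic energy between the minima at the two ends of the path at B3LYP-D3(BJ)/def2-SVP in the gas phase. The blind forecast of -3.0 kcal/mol for the reaction energy in electronic energy between the reactant and the product, each at its lowest located minimum at ωB97M-V/def2-TZVP//B3LYP-D3(BJ)/def2-SVP in the gas phase was 10.7 kcal/mol too low.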